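`CC(=O)OC[C:2](=[O:7])[CH:10]=[C:8]=[O:1].C1C[C:3](=[O:4])C1>>CC(=O)OC[C:2]1=[CH:10][C:8](=[O:1])[O:4][C:3]2(CCC2)[O:7]1`

`O=[N+]([O-])c1cccc([C:2]([CH:10]=[C:8]=[O:1])=[O:7])c1.C1C[C:3](=[O:4])C1>>O=[N+]([O-])c1cccc([C:2]2=[CH:10][C:8](=[O:1])[O:4][C:3]3(CCC3)[O:7]2)c1`

Taken from left to right as drawn, the one reaction is a [4+2] cycloaddition of an alpha-oxoketene with a carbonyl compound to a 1,3-dioxin-4-one and so is the other.

Same in both the acetoxymethyl member and the 3-nitrophenyl member: one molecule on the left is cyclobutanone, with carbonyl carbon C3 and carbonyl oxygen O4. The other molecule on the left is an alpha-oxoketene, the chain O7, C2, C10, C8, O1, with O7 as the ketone oxygen on C2 and C8 as the ketene carbon bearing O1. The right-hand side is one molecule, a spiro compound: a six-membered ring of C2, C10, C8, O4, C3 and O7, with C3 also belonging to the four-membered carbon ring.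

Two new bonds stand on the right that the left lacks: O7-C3 forms and C8-O4 forms. No bonded pair of atoms on the left comes apart. What goes instead is double-bond character: O7-C2 drops to a single bond, C10-C8 drops to a single bond and C3-O4 drops to a single bond, while C2-C10 rises to a double bond.

The one changed group sits on C2, an atom whose bonds change, on both sides of the arrow. In the acetoxymethyl member it is joined to C2 through its methylene carbon, with the acetate oxygen beyond that. In the 3-nitrophenyl member it is joined to C2 through a benzene ring carbon, with the nitro group meta to that carbon. On the right, this C2 is the ring atom between O7 and C10.

The same structures, those optimised in the gas phase, are used in both media; which member has the lower, that is the more negative, reaction energy is said only for differences above 1.0 kcal/mol; for both members the reaction energy is taken between the separate, relaxed molecules of the two sides, right-hand side less left-hand side; the level B3LYP-D3(BJ)/def2-SVP and electronic energy are common to the four reaction energies.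

Taken in the gas phase, the reaction energy is -28.4 kcal/mol in the acetoxymethyl member's case and -30.1 kcal/mol in the 3-nitrophenyl member's; the difference comes to 1.7 kcal/mol, and the lower value belongs to the 3-nitrophenyl member.

In a conductor-like polarizable continuum model of acetonitrile the acetoxymethyl member shows a reaction energy of -26.8 kcal/mol, the 3-nitrophenyl member one of -28.3 kcal/mol; the difference comes to 1.5 kcal/mol, and the lower value belongs to the 3-nitrophenyl member.

The difference, the 3-nitrophenyl member's reaction energy less the acetoxymethyl member's, is what a formal exchange would cost or give: the 3-nitrophenyl member's reaction forwards together with the acetoxymethyl member's backwards.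

The step from the gas phase to the conductor-like model of acetonitrile changes the reaction energy of the acetoxymethyl member by +1.6 kcal/mol and that of the 3-nitrophenyl member by +1.8 kcal/mol; the difference was -1.7 kcal/mol and becomes -1.5 kcal/mol: a change of 0.2 kcal/mol.

For 824 pairs from 468 reactions of the class, this change of medium shifts a reaction energy by 1.7 kcal/mol and the difference within a pair by 0.5 kcal/mol, median sizes; in eight pairs out of ten the difference changes by at most 1.1 kcal/mol; for the 551 pairs that can be ranked in the gas phase, the ranking in the conductor-like model of acetonitrile is the same in 502, reversed in 1 and too close to call in 48; this pair is part of that count.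

On a further pair from this class, take the difference in the conductor-like model of acetonitrile to be its value in the gas phase: within 1.1 kcal/mol of that value eight times out of ten; in 502 of the 551 ranked pairs the lower member stays the same; for a single reaction energy the median shift is 1.7 kcal/mol, two times the difference's 0.5 kcal/mol or more; the accuracy of the continuum model is not what these counts test.

For this pair the rule is off by 0.2 kcal/mol, a miss within the 1.1 kcal/mol that covers eight pairs in ten; and the 3-nitrophenyl member keeps the lower reaction energy from the gas phase to the conductor-like model of acetonitrile.

How often such an estimate holds was counted on some computed cases of the class; for further cases it may hold less often.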